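Put a different group on the end carbon of a ketene: what else changes along with the barrier for its addition to an aldehyde?

The aldehyde stays the same in all four reactions: `COc1ccccc1C=O`, a benzene ring with a methoxy group right beside the ring carbon that bears the aldehyde group. The bromo member can stand for the rest: `O=[C:1]=[CH:8]Br.COc1ccccc1[CH:2]=[O:7]>>COc1ccccc1[C@@H:2]1[C@@H:8](Br)[C:1](=O)[O:7]1`. C2 is the aldehyde carbon and O7 its oxygen; C1 is the central ketene carbon and C8 the end carbon. Two bonds form on the way to the product: C8-C2 is one new bond and C1-O7 the other new bond. C8-C1 drops to a single bond, and C2-O7 drops to a single bond. Every product, as drawn, holds a four-membered ring with one oxygen in it, and that ring keeps a carbonyl group.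

The ketenes are `O=[C:1]=[CH:8]Br` for the bromo member, `O=[C:1]=[CH:8]F` for the fluoro member, `C[CH:8]=[C:1]=O` for the methyl member and `O=[C:1]=[CH:8]Cl` for the chloro member. The varied group sits directly on C8, one of the atoms that takes a new bond. Sorted by what is drawn, the bromo, fluoro and chloro members each put a halogen on C8, and the methyl member puts a carbon there.

How high is the barrier in each case, and which other quantity moves with it? For the numbers ahead, energies are given in electronic energy at ωB97M-V/def2-TZVP//B3LYP-D3(BJ)/def2-SVP in the gas phase, unless something else is named, and a barrier is counted from the separated molecules. In the calculation, in rising order of the barrier in electronic energy above the separated molecules at ωB97M-V/def2-TZVP//B3LYP-D3(BJ)/def2-SVP in the gas phase: the fluoro member, 8.1 kcal/mol; the chloro member, 13.0 kcal/mol; the bromo member, 14.7 kcal/mol; the methyl member, 20.3 kcal/mol. The four ketenes cover a range of 12.2 kcal/mol between the lowest and the highest value of the barrier in electronic energy above the separated molecules at ωB97M-V/def2-TZVP//B3LYP-D3(BJ)/def2-SVP in the gas phase in the series.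

Now the reaction energies. Computed for the same four ketenes, in rising order of the reaction energy in electronic energy between the separate, relaxed molecules of the two sides at ωB97M-V/def2-TZVP//B3LYP-D3(BJ)/def2-SVP in the gas phase: the fluoro member, -43.9 kcal/mol; the chloro member, -37.1 kcal/mol; the bromo member, -35.8 kcal/mol; the methyl member, -33.8 kcal/mol. Does the reaction energy go along with the barrier here?

Among the four members, the reaction energy between the separate, relaxed molecules of the two sides rises with the barrier in electronic energy above the separated molecules at ωB97M-V/def2-TZVP//B3LYP-D3(BJ)/def2-SVP in the gas phase.

Now the C8-C2 distance at the transition state. In the optimised structures, in rising order of the length of C8-C2 at the transition state: the bromo member, 2.55 Å; the methyl member, 2.59 Å, and the chloro member, 2.60 Å, about the same; the fluoro member, 2.65 Å. Does the C8-C2 distance go along with the barrier here?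

Among the four members, in four of the five pairs that differ in both, the lower barrier in electronic energy above the separated molecules at ωB97M-V/def2-TZVP//B3LYP-D3(BJ)/def2-SVP in the gas phase goes with the longer C8-C2 distance at the transition state, in the other one with the shorter; in one further pair the barrier differs though that distance does not.

The varied group stands on C8, and the charge on that atom comes next. For the charges and bond changes below, bond orders are Wiberg bond orders in the IAO basis and charges are IAO charges, at B3LYP-D3(BJ)/def2-SVP. In the calculation, in rising order of the charge on C8 at the transition state: the bromo member, -0.40 e; the chloro member, -0.35 e; the methyl member, -0.29 e; the fluoro member, -0.06 e. The neighbouring ketene carbon can be read the same way: in rising order of the charge on C1 at the transition state: the fluoro member, 0.39 e; the chloro member, 0.43 e, and the methyl member, 0.43 e, and the bromo member, 0.44 e, about the same. Does the charge on C8 go along with the barrier here?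

Among the four members, in four of the six pairs that differ in both, the lower barrier in electronic energy above the separated molecules at ωB97M-V/def2-TZVP//B3LYP-D3(BJ)/def2-SVP in the gas phase goes with the less negative charge on C8 at the transition state, in the other two with the more negative: the two do not go one way together.

Now the two new bonds, and how far they have come. On average the two forming bonds stand at 28% of their change in bond order at the transition state of the fluoro member, and on average the two forming bonds stand at 38% of their change in bond order at the transition state of the chloro member. On average the two forming bonds stand at 41% of their change in bond order at the transition state of the bromo member, and on average the two forming bonds stand at 42% of their change in bond order at the transition state of the methyl member.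

Which of the two new bonds has come further in each case? At the transition state of the fluoro member, C1-O7 is further along than C8-C2, and C1-O7 is further along than C8-C2 at the transition state of the bromo member. At the transition state of the methyl member, C8-C2 is less advanced than C1-O7, and at the transition state of the chloro member, C8-C2 is less advanced than C1-O7.

How evenly do the two bonds change? The fluoro ketene gives a synchronicity of 0.53 at the transition state of the fluoro member, and the bromo ketene gives a synchronicity of 0.54 at the transition state of the bromo member. The methyl ketene gives a synchronicity of 0.57 at the transition state of the methyl member, and the chloro ketene gives a synchronicity of 0.51 at the transition state of the chloro member.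

Where does each transition state stand on the way from the two molecules to the ring? The transition state of the fluoro member is early, and the transition state of the chloro member is early. The transition state of the bromo member is central, and the transition state of the methyl member is central.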